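`CC(C)O[C:6]1=[CH:3][C@@H:4](C)[S:7](=O)(=O)[CH2:5]1`

Take the ring first and read what sits on it. C6 carries an isopropoxy group through its oxygen, and a double bond joins C6 to C3, which bears one hydrogen. Keep your eye on C3: it stands between C6 and C4. C4 bears a methyl group and one hydrogen, and it is bonded to S7. The sulfur carries two oxo groups. C5 is a plain methylene that links S7 back to C6. Count the ring: four carbons and a sulfur, five atoms in all. So the sulfur has two carbon neighbours, C4 on the side of the methyl group and C5 on the side of the isopropoxy group.

Here is the reaction as drawn: `CC(C)O[C:6]1=[CH:3][C@@H:4](C)[S:7](=O)(=O)[CH2:5]1>>CC(C)O[C:6](/[CH:3]=[CH:4]\C)=[CH2:5].O=[S:7]=O`. What leaves? Sulfur dioxide, with S7 keeping both its oxygens. For that, C4-S7 breaks and C5-S7 breaks, so two bonds break. What becomes of the four ring carbons? They stay linked as an open chain, a diene. C4-C3 rises to a double bond, C6-C5 rises to a double bond, and C3-C6 drops to a single bond. So one carbon-carbon double bond in the ring turns into two in the chain, with C3-C6 between them. The step forms no new bond between atoms: on the carbon side, everything that changes is a bond order.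

Where do the groups end up? The isopropoxy group stays on C6, now an inner carbon of the diene. The methyl group stays on C4, now at one end of the diene, and C5 is a terminal methylene at the other end. As drawn, C4-C3 in the product has the methyl group and C6 on the same side.

How high is the barrier to all this?

Energies are electronic, at B3LYP-D3(BJ)/def2-SVP; the barrier is counted from the minimum at the reactant end of the path; each number in a solvent rests on single points at the gas-phase geometries and is set against the gas phase; 0.5 kcal/mol or less counts as about the same. The calculation finds a barrier of 19.6 kcal/mol in the gas phase for this step. In the conductor-like model acetonitrile lowers the barrier by 0.1 kcal/mol and toluene raises it by 0.1 kcal/mol: both count as about the same as in the gas phase. In SMD acetonitrile lowers the barrier by 0.1 kcal/mol and toluene leaves it unchanged to the tenth of a kcal/mol: both count as about the same as in the gas phase. For each solvent the two continuum models, the conductor-like one and SMD, give barriers within 0.5 kcal/mol of each other. By charge is meant the IAO charge. The labelled atoms are the ring atoms of the reactant as drawn, C3, C4, C5, C6 and S7: at them C4-S7 and C5-S7 break, C4-C3 and C6-C5 rise to a double bond, and C3-C6 drops to a single bond. Signs aside, the labelled atoms bear 0.57 e less charge at the transition state than at the reactant end of the path. In every 100 steps computed alike whose labelled atoms bear over 0.10 e less charge, signs aside, at the transition state, acetonitrile in the conductor-like model lowers the barrier in 31, raises it in 31 and leaves it about the same in 38: this step belongs to the 38 with about the same barrier; in SMD acetonitrile leaves this step's barrier about the same. This step's gas-phase barrier is better taken from ωB97M-V/def2-TZVP, which on the same geometries gives 34.5 kcal/mol.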